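What is meant by "the barrier" of the step `c1cccn1-c1ccccc1[CH:9]=[O:6].[OH:3][C:11]([C@H]1[N:1](CCC1)/[CH:4]=[CH:8]/C)=O>>[C:11](=O)([C@@H]1CCC/[N+:1]1=[CH:4]\[C@H:8]([C@@H:9](c1c(-n2cccc2)cccc1)[OH:6])C)[O-:3]`?

C9-C8 forms, O6-H3 forms and H3-O3 breaks. C4-C8 turns into a single bond, N1-C4 becomes a double bond and O6-C9 turns into a single bond. H3 is bonded to O3 of the carboxylic acid group in the reactant and to O6 in the product, where C9 bears a hydroxyl group, N1 a positive formal charge and O3 a negative one. In kind, the step is an addition of a proline enamine to an aldehyde.

How high is the saddle point between these two sides? Which kind of energy does that height use, and from which zero is it taken?

For the answer, the scale is gas-phase electronic energy, from the separated molecules, unless said otherwise. Energies and structures are those of OrbMol v2 (a neural network potential). The calculation gives the step a 4.5 kcal/mol barrier in electronic energy above the separated molecules. One initial conformer stands behind the barrier.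

That number holds the electronic energy alone. The next kind of energy to place is free energy. The treatment of low modes after Grimme gives each vibration an entropy between that of a harmonic oscillator and that of a free rotor, the softer the vibration the closer to the rotor, while zero-point energy and enthalpy stay harmonic. In free energy (1 atm, 298 K, low modes after Grimme), the barrier counted from the separate molecules stands 16.0 kcal/mol above its value in electronic energy. In free energy this step has a 20.5 kcal/mol barrier in free energy above the separate molecules.

From where is the barrier counted? Two reactants offer two zeros: the separate molecules, and the two molecules lying against each other as one minimum. The electronic barrier is 11.4 kcal/mol higher from the complex of the two partners than from the separate molecules. On that count the step has a 15.9 kcal/mol barrier in electronic energy above the partners' complex. In free energy the same count gives a 17.4 kcal/mol barrier in free energy above the partners' complex.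

What lies on the product side? The step has a 2.7 kcal/mol reaction energy in electronic energy from one end of the path to the other (the zero here is the complex, not the isolated molecules). The potential imitates ωB97M-V with def2-TZVPD. To agree with DFT on steps of this kind, the energy of the saddle point was lowered by three tenths of a kcal/mol. Electronic energies hold no zero-point energy, while a hydrogen moves in this step.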